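Picture what the forecaster had in hand: the drawn structures, the bonds that change, and the question. It had no geometry, no energy and no bond order from any calculation. You are in the same position for a moment, so look at the reactant `C/[C:8](=C/O)[CH2:7][CH2:4][NH:6]N` with me. C8 is the alkene carbon that bears a methyl group and is doubly bonded to the carbon with the hydroxyl group. From C8 a two-carbon chain, C7 and then C4, runs to N6, and N6 carries a further amino nitrogen. What has to happen? The whole step is `C/[C:8](=C/O)[CH2:7][CH2:4][NH:6]N>>[CH2:7]=[CH2:4].C/[C:8](=C/O)[NH:6]N`. N6-C8 forms, C7-C8 breaks, C4-N6 breaks, and the two chain carbons leave as `[CH2:7]=[CH2:4]`, while the rest becomes `C/[C:8](=C/O)[NH:6]N`. The reacting atoms C8, C7, C4 and N6 form a ring of four atoms at the transition state, and no hydrogen moves.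

How did the forecaster go on from there? The forecaster reasoned that a four-centre step of this kind should be electronically unfavourable, with poor overlap in the square arrangement. It reasoned that two sigma bonds would have to be given up for one sigma bond and one pi bond. The forecaster thought that the enol group at C8 could support some positive character there (probably a mistake, since the hydroxyl group supports positive charge on its own carbon and makes C8 nucleophilic), and that N6 with its lone pair and its amino neighbour could take up negative or radical character. It expected this help to reduce the penalty somewhat, but it expected the penalty to remain. For the geometry, the forecaster expected both breaking bonds to be clearly stretched. It mistook C7-C8 for the weaker one, though in the reactant this vinylic bond is stronger than C4-N6, and judged that C7-C8 would therefore be the more stretched of the two. With breaking and forming bonds pictured at about the midpoint of their change, the forecaster concluded that the transition state would be central.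

Now to the optimised saddle point, bond by bond. Take the carbon-carbon bond of the ring. The calculation finds a C7-C8 distance of 1.51 Å at the reactant end of the path and a C7-C8 distance of 2.08 Å at the transition state. On this length, the forecast of 2.20 Å for C7-C8 was 0.12 Å too long, which counts as a hit. What about the carbon-nitrogen bond that has to go? Here the computed path has a C4-N6 distance of 1.45 Å at the reactant end of the path and a C4-N6 distance of 1.54 Å at the transition state. The forecast of 2.05 Å for C4-N6 was 0.51 Å too long. The new bond completes the ring: the saddle point shows an N6-C8 distance of 1.55 Å, and the path ends with an N6-C8 distance of 1.40 Å at the product end of the path.

Lengths are one measure; how far has each bond come electronically? A word on terms: by bond order is meant the Wiberg bond order in the IAO basis, by charge the IAO charge, at B3LYP-D3(BJ)/def2-SVP. In the calculation, N6-C8 has made 75% of its change in bond order at the transition state, and C7-C8 has made 55% of its change in bond order. For the third bond, C4-N6 has made 17% of its change in bond order. You can see it in the orders themselves, where the bond order of C7-C8 at the transition state, 0.46, is smaller than that of C4-N6, 0.85. The bond within the departing fragment has a bond order of 1.09 for C4-C7 at the transition state. As for the sequence, along the path N6-C8 changes before C7-C8, and along the path C7-C8 changes before C4-N6. All this happens in one go: the path has a single stage. Averaging over the ring, the three forming and breaking bonds have made 49% of their change in bond order on average at the transition state, and the computed structure carries a synchronicity of 0.67 at the transition state. Where the saddle point lies along the path: the blind forecast that the transition state would be central holds: the saddle point is central.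

The charges deserve a glance too. C7 goes from a charge of -0.25 e on C7 at the reactant end of the path to a charge of -0.49 e on C7 at the transition state. N6 goes from a charge of -0.31 e on N6 at the reactant end of the path to a charge of -0.03 e on N6 at the transition state. So the guess that N6 could take up negative character did not hold.

That leaves the energies, and you need the convention for them: energies are given in electronic energy at ωB97M-V/def2-TZVP//B3LYP-D3(BJ)/def2-SVP in the gas phase, unless something else is named, and a barrier is counted from the minimum at the reactant end of the path. From end to end, the step comes with a reaction energy of 18.8 kcal/mol in electronic energy between the minima at the two ends of the path at ωB97M-V/def2-TZVP//B3LYP-D3(BJ)/def2-SVP in the gas phase. How high is the climb? Two functionals give an 80.8 kcal/mol barrier in electronic energy above the minimum at the reactant end of the path at B3LYP-D3(BJ)/def2-SVP in the gas phase and an 82.8 kcal/mol barrier in electronic energy above the minimum at the reactant end of the path at M06-2X/def2-TZVP//B3LYP-D3(BJ)/def2-SVP in the gas phase. The third gives an 82.7 kcal/mol barrier in electronic energy above the minimum at the reactant end of the path at ωB97M-V/def2-TZVP//B3LYP-D3(BJ)/def2-SVP in the gas phase. For that height, the blind forecast of 58.0 kcal/mol for the barrier in electronic energy above the minimum at the reactant end of the path at ωB97M-V/def2-TZVP//B3LYP-D3(BJ)/def2-SVP in the gas phase was 24.7 kcal/mol too low.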